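`CO[C:8]1=[C:4](OC)[C@@H:1](OC(C)=O)[C:2]1=O`

Which bonds among C1, C2, C4 and C8 have to be made and broken in `CO[C:8]1=[C:4](OC)[C@@H:1](OC(C)=O)[C:2]1=O>>CO[C:8](/[C:4](OC)=[CH:1]/OC(C)=O)=[C:2]=O`?

As drawn, from left to right, this step is an electrocyclic ring opening of a cyclobutenone to a vinylketene.

What stands on each side? The reactant is a ketone in a four-membered ring, and that ring also holds one carbon-carbon double bond. The product is an open chain with a ketene at one end, an acetate ester at the other, and a carbon-carbon double bond between them. One molecule stands on each side.

What happens to the bonds? C2-C1 breaks, and the ring opens there. C2-C8 rises to a double bond. C4-C1 rises to a double bond. C8-C4 drops to a single bond.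

What sits at the reacting atoms? C1 bears an acetate oxygen and a hydrogen, and it is a stereocentre in the reactant. In the product the stereocentre is gone, and the C4-C1 double bond is drawn with a set geometry: the acetate oxygen stands across that bond from C8. C4 and C8 each bear a methoxy group, and C2 bears the carbonyl oxygen that ends up as the ketene oxygen.

Both reaction energies are taken between the minima at the two ends of the path, the reactant side's energy being taken off the product side's; geometries, harmonic frequencies and energies are all computed at B3LYP-D3(BJ)/def2-SVP in the gas phase; in this class one molecule becomes another.

The electronic reaction energy of this step, 18.2 kcal/mol, becomes 16.8 kcal/mol with zero-point energy: the correction amounts to -1.4 kcal/mol.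

With the count of molecules unchanged no vibration is won from free motion or lost to it; each vibration holds zero-point energy even at absolute zero, and the correction comes from how stiff the vibrations are on either side.

Across all classes, over 550 computed steps in which one molecule becomes another (none larger than 23 non-hydrogen atoms), the median correction is +0.3 kcal/mol, four in five from -1.0 kcal/mol to +2.1 kcal/mol; for any such step of a class not counted here the electronic reaction energy stands as the estimate; margin 1.8 kcal/mol.

Within the class, over 127 counted steps, the correction has its median at -0.9 kcal/mol; -1.3 kcal/mol to -0.5 kcal/mol holds four of five; the step told here stands under that range.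

With the class known, take 0.9 kcal/mol off a further step's electronic reaction energy to get the one with zero-point energy, with a margin of 0.4 kcal/mol (how far that range reaches from its median); the margins told here describe the correction's spread, not the reaction energy's accuracy.

On this step the coarser rule adds nothing: 18.2 kcal/mol against 16.8 kcal/mol computed, 1.4 kcal/mol apart, inside the coarser rule's margin of 1.8 kcal/mol.

The class's rule, worked likewise: 18.2 kcal/mol less 0.9 kcal/mol gives 17.3 kcal/mol, 0.5 kcal/mol from the computed 16.8 kcal/mol, outside the class's margin of 0.4 kcal/mol; on this step the class's rule is the closer of the two.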